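Begin at the reactant end of the path, before any bond has started to change. You have two separate molecules in front of you, and the reaction as drawn is `O=c1o[cH:5][cH:2][cH:1][c:3]1Cl.CC(C)(C)[C:4]#[CH:9]>>CC(C)(C)[C:4]1=[CH:9][C@@H:5]2OC(=O)[C@@:3]1(Cl)[CH:1]=[CH:2]2`. As drawn, from left to right, this step is a Diels-Alder reaction of a 2-pyrone with an alkyne.

What are you looking at on the left? One partner is a six-membered ring with a single oxygen atom in it and a carbonyl group on the carbon beside that oxygen. The other partner is a small open-chain molecule: a carbon-carbon triple bond with a hydrogen at one end and a tert-butyl group at the other.

Which atoms of the ring react? They are C3 and C5, the two ends of the four-carbon chain C3, C1, C2, C5. Now read off what each one bears. C3 carries the chlorine atom and stands next to the carbonyl carbon. C5 carries a hydrogen and is bonded to the ring oxygen. C1 and C2, between them, each carry a hydrogen. On the alkyne, C4 carries the tert-butyl group and C9 carries the terminal hydrogen.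

Which end meets which? The labels tell you: the carbon with the tert-butyl group goes to the carbon with the chlorine atom, and the carbon with the hydrogen goes to the carbon beside the ring oxygen. Two bonds form, then: C3-C4 is a new bond, and C5-C9 is a new bond. No bond breaks as drawn. What else changes? Within the ring, C3-C1 drops to a single bond, C2-C5 drops to a single bond, and C1-C2 rises to a double bond. The triple bond C4-C9 ends as a double bond.

Now look at the right-hand side. C3 and C5 are bridgeheads, joined by three bridges of two atoms each. One bridge is C1 and C2, one is C4 and C9, and the third is the carbonyl carbon with the ring oxygen. C3 now holds the chlorine atom, the carbonyl carbon, C1 and C4. C5 holds its hydrogen, the ring oxygen, C2 and C9. The tert-butyl group stays on C4, and the hydrogen stays on C9.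

Energies are electronic, at B3LYP-D3(BJ)/def2-SVP in the gas phase, counted from the complex of the two partners; how far a bond has come means the share made of its change in Wiberg bond order between the path's two ends. This step's barrier is 25.3 kcal/mol and its reaction energy -26.3 kcal/mol. The saddle point has C3-C4 at 2.71 Å (bond order 0.20) and C5-C9 at 1.96 Å (bond order 0.47). At the saddle point the two forming bonds have come 34% of their way on the mean; its class, 157 steps computed alike, has a median of 33%, with eight of ten from 31% to 35%: this step lies at the upper edge of that span, within a point of its end. Of these steps the half with a reaction energy of -31.9 kcal/mol or under has its saddle points at a median of 32%, the other half at 34%: in this class the bonds have come less far at the saddle points of the more downhill steps; this step is of the less downhill half. Three classes, computed alike and ordered by their median reaction energies, each with that median and, behind it, the median of how far the bonds have come at its saddle points: a 1,3-dipolar cycloaddition of a nitrile imine to a carbonyl group, 54 steps: -42.9 kcal/mol, 26%; this step's class, 157 steps: -31.9 kcal/mol, 33%; a loss of dihydrogen from a cyclohexa-1,4-diene to an arene, 83 steps: -2.6 kcal/mol, 48%. Within 2 points of the median of this step's class: there lie eight of ten or more of its steps, and so much a next step of the class has to allow for; less far the more downhill that next step is.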